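`C/[CH:3]=[CH:9]/[CH:5]=[CH:2]/Cl.[CH2:8]=[CH2:6]`

Two bonds have to be made: C3-C8 forms, and C2-C6 forms. No bond is broken outright. The two partners are the diene `C/[CH:3]=[CH:9]/[CH:5]=[CH:2]/Cl`, which carries a methyl group on C3 and a chlorine on C2, and the alkene `[CH2:8]=[CH2:6]`.

What happens to the bonds in between? As drawn, C3-C9 drops to a single bond, C5-C2 drops to a single bond, and C8-C6 drops to a single bond. In the middle of the diene, C9-C5 rises to a double bond. The product `C[C@@H]1C=C[C@H](Cl)CC1` is a six-membered carbocycle with one double bond.

What shape does the saddle point have? The reacting atoms C3, C9, C5, C2, C6 and C8 form a ring of six atoms there.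

On which structures do the energies stand? The saddle point and the minima on both sides were optimised once, and every other level is a single point on those structures. The convention is this: the level is B3LYP-D3(BJ)/def2-SVP in the gas phase and the energies are given in electronic energy, unless something else is named; a barrier is counted from the separated molecules.

How high is the barrier, and what does each of the other levels do to it? The shifts come before the barriers themselves.

What does the plain hybrid with the Pople basis do? Going from B3LYP-D3(BJ)/def2-SVP to B3LYP/6-31G(d)//B3LYP-D3(BJ)/def2-SVP, in electronic energy in the gas phase, raises the barrier, counted from the separated molecules, by 8.1 kcal/mol.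

Then the three levels with the triple-zeta basis, one after another. Going from B3LYP-D3(BJ)/def2-SVP to M06-2X/def2-TZVP//B3LYP-D3(BJ)/def2-SVP, in electronic energy in the gas phase, raises the barrier, counted from the separated molecules, by 4.8 kcal/mol.

For the next level, going from B3LYP-D3(BJ)/def2-SVP to PBE0-D3(BJ)/def2-TZVP//B3LYP-D3(BJ)/def2-SVP, in electronic energy in the gas phase, moves the barrier, counted from the separated molecules, by 0.5 kcal/mol, which counts as about the same.

For the range-separated one, going from B3LYP-D3(BJ)/def2-SVP to ωB97X-D/def2-TZVP//B3LYP-D3(BJ)/def2-SVP, in electronic energy in the gas phase, raises the barrier, counted from the separated molecules, by 7.0 kcal/mol.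

Which barriers stand behind these shifts? In the calculation, with the saddle point and the minima on both sides kept as optimised at B3LYP-D3(BJ)/def2-SVP, the barrier in electronic energy above the separated molecules in the gas phase comes to 15.7 kcal/mol at B3LYP-D3(BJ)/def2-SVP, 23.8 kcal/mol at B3LYP/6-31G(d), 20.5 kcal/mol at M06-2X/def2-TZVP, 16.3 kcal/mol at PBE0-D3(BJ)/def2-TZVP and 22.7 kcal/mol at ωB97X-D/def2-TZVP.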